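In `N#[C:3][O:1]C[C:7](N)=[O:9]>>N#[C:3][O:9][C@:7]1(N)C[O:1]1`, a cyano group sits on O1, whose other neighbour is a methylene carbon. That methylene carbon is joined to C7, the carbon of an amide group. The bonds that change in this step: two carbon-oxygen bonds form, a carbon-oxygen bond breaks and a carbon-oxygen double bond becomes a single bond; the members of its class, steps that start from one molecule, drawn from two public data sets and recomputed here, share this pattern. The sorting looks at the changing bonds and at which of them share an atom, at nothing beyond in the molecule; the members hold up to 10 non-hydrogen atoms. The reactant is one open-chain molecule. C3 is the cyano carbon, bonded to O1 and triply bonded to nitrogen. C7 bears the amino group, the methylene carbon and the doubly bonded O9. O1 and C7 stand two bonds apart through the methylene carbon, and O9 and C3 stand four bonds apart, by way of C7, the methylene carbon and O1. The new bond C7-O1 forms at the carbonyl carbon, and in the same step C3-O9 forms at the carbonyl oxygen. O1-C3 breaks, and C7-O9 drops to a single bond. At the saddle point the reacting atoms C3, O1, C7 and O9 form a ring of four atoms. The product `N#[C:3][O:9][C@:7]1(N)C[O:1]1` has a new three-membered ring of C7, the methylene carbon and O1. Its C7 bears the amino group and O9, and O9 bears the cyano group. C7 is a stereocentre in the product as drawn. In this class one molecule passes through the saddle point; level, geometries and harmonic frequencies: B3LYP-D3(BJ)/def2-SVP, gas phase; both barriers count from the minimum at the reactant end of the path. Vibrations keep half a quantum each even at absolute zero: the zero-point energy; its change on the way to the saddle point goes into the barrier. This step has an electronic barrier of 66.1 kcal/mol; with zero-point energy it stands at 65.2 kcal/mol: a correction of -0.9 kcal/mol. -1.8 kcal/mol is the median correction over 65 of the class's steps, and -3.2 kcal/mol to -1.1 kcal/mol holds four in five of them; the step told here lies over that range. To estimate a further step of this class, take 1.8 kcal/mol off its electronic barrier and expect to be within 1.4 kcal/mol, as for at least four in five counted steps. The rule's answer for this step is 64.3 kcal/mol, the calculated barrier 65.2 kcal/mol; they part by 0.9 kcal/mol: inside the margin; the margin is the greater distance from the median to an end of the range, so a step past the end nearer the median may still fall inside it.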